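Of the bonds in `CCC[C:7]1=[CH:2][C:6](=O)[C@@H:3]1C>>CCC/[C:7]([CH:2]=[C:6]=O)=[CH:3]\C`, C6-C3 breaks, and no bond has to be made between atoms that start apart. The reactant is a ketone in a four-membered ring of C7, C2, C6 and C3, with a ring double bond between C7 and C2 and the carbonyl oxygen on C6. C7 carries a propyl group. C2 carries one hydrogen. C3 is a stereocentre joined to C6 and C7 in the ring, and it carries a methyl group and one hydrogen. With the ring open, the product is an open chain. C6-C2 rises to a double bond, which leaves C6 doubly bonded to both C2 and its oxygen, a ketene end. C7-C3 rises to a double bond. C2-C7 drops to a single bond, which leaves C2 as the link between C7 and C6.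

A card (the numbers of one class's reactions, counted together) of this reaction's class rests on 40 reactions that we have computed ourselves; each is, as drawn, an electrocyclic ring opening of a cyclobutenone to a vinylketene; these reactions all start from a 4-methylcyclobutenone with a group at position 3; the card takes, of each reaction, the path that forms the new stereogenic double bond in the (E) form. Energies are electronic energies at ωB97M-V/def2-TZVP//B3LYP-D3(BJ)/def2-SVP in the gas phase; a barrier counts from the minimum at the reactant end of the path. The card's median barrier is 31.4 kcal/mol, and eight of ten of its barriers lie between 28.8 kcal/mol and 32.1 kcal/mol. As an estimate for a member left out, the median of the others has a mean absolute error of 1.0 kcal/mol; for 78% of the members it lies within two kcal/mol. Without this reaction in the count the card's median, its estimate, is 31.4 kcal/mol. For this reaction the calculation gives a barrier of 28.1 kcal/mol. This reaction's barrier falls under the lower end of the span of eight of ten of the card's barriers. The estimate missed by 3.3 kcal/mol, too high; that is larger than the card's mean error of 1.0 kcal/mol. At the saddle point, eight of ten of the card's reactions show C6-C3 at 2.09 Å to 2.14 Å; estimate 2.11 Å, calculation 2.08 Å.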